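What happens to the atoms of this molecule along the step, and how high is the climb?

That is a fair thing to ask, and the best place to begin is the drawing, read slowly. Here is the step as drawn: `C/[N:6]=[CH:9]/[CH:4]=[C:5](/CC#N)[CH3:7]>>C[NH:6]/[CH:9]=[CH:4]\[C:5](CC#N)=[CH2:7]`. On the left, N6 carries a methyl group and is double-bonded to C9. C9 is joined to C4, and C4 is double-bonded to C5. C5 bears a cyanomethyl group and the methyl carbon C7, and H7 is one of the three hydrogens on C7. Walk along the chain from C7 to N6 and you pass C5, C4 and C9. On the right, the former H7 sits on N6. Two bonds are drawn to change at H7: H7-C7 breaks and H7-N6 forms. In the drawing, C7-C5 rises to a double bond, C4-C9 rises to a double bond, C5-C4 drops to a single bond, and C9-N6 drops to a single bond.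

As drawn, from left to right, this step is a [1,5] sigmatropic shift of hydrogen from a methyl group, cis to the imine carbon and facing the lone pair of nitrogen, to the nitrogen of a 1-azadiene, giving a dienamine.

Now think about what one would expect from these structures alone. The forecaster reasoned that H7 could not leave C7 without approaching N6, so the two bonds should change in the same motion. The forecaster pictured H7 bridging the two ends, with the transition state roughly midway. The forecaster concluded that the path would cross a single saddle with no intermediate. The forecaster expected the barrier to come from partly breaking a strong bond at C7, and it reasoned that the nitrogen end would lower that cost somewhat.

Now let us walk along the path. Unless something else is named, barriers are counted from the minimum at the reactant end of the path and given in electronic energy, in the gas phase, at B3LYP-D3(BJ)/def2-SVP. The charges are IAO charges and the bond orders are of Wiberg's kind, in the IAO basis.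

Watch H7 with its two neighbours, C7 and N6: once 3% of the stretch of the path in which the bonds change lies behind, the electronic energy at B3LYP-D3(BJ)/def2-SVP in the gas phase has come to 10.9 kcal/mol above the minimum at the reactant end of the path; H7-N6 measures 1.86 Å (bond order 0.07), H7-C7 measures 1.10 Å (0.87).

Where does the transition state lie on the way of H7 from C7 to N6? The transition state comes at 42% of the stretch of the path in which the bonds change. The blind forecast that the transition state would be central holds: early or late is judged here by the bond orders: on average the two forming and breaking bonds have come 52% of their way at the transition state (early under 40%, late over 60%), which makes it central; the place on the way, in per cent of the stretch, is a second measure.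

How high is the climb to that saddle? The calculation gives a barrier of 29.3 kcal/mol at ωB97M-V/def2-TZVP//B3LYP-D3(BJ)/def2-SVP in the gas phase, in electronic energy, above the minimum at the reactant end of the path. Right beside it stands a barrier of 25.9 kcal/mol at B3LYP-D3(BJ)/def2-SVP in the gas phase, in electronic energy, above the minimum at the reactant end of the path. The blind forecast of 33.0 kcal/mol for the barrier in electronic energy above the minimum at the reactant end of the path at B3LYP-D3(BJ)/def2-SVP in the gas phase proved 7.1 kcal/mol too high.

And do H7-C7 and H7-N6 change together or one after the other? H7-N6 is half changed at 42% of the stretch of the path in which the bonds change; H7-C7 is half changed at 41% of that stretch. The blind forecast that the two bonds would change together along the path is left without a verdict here.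

On the shape of the path, the forecast that the path would run in one stage holds: along the path the bonds change in one stage.

Turn once more to H7, C7 and N6: once 76% of the stretch of the path in which the bonds change lies behind, the electronic energy at B3LYP-D3(BJ)/def2-SVP in the gas phase has come to 14.3 kcal/mol above the minimum at the reactant end of the path; H7-N6 measures 1.03 Å (bond order 0.79), H7-C7 measures 1.80 Å (0.09).

The path goes on beyond the point at 76% of that stretch: the energy there is still 12.1 kcal/mol above the minimum at the product end of the path. The step carries a reaction energy of 2.2 kcal/mol at B3LYP-D3(BJ)/def2-SVP in the gas phase, in electronic energy, between the minima at the two ends of the path.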